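`C[N+:8]([CH-:4][C:1](F)=[CH2:9])=[CH2:5]>>C[N:8]1[CH:4]=[C:1](F)[CH2:9][CH2:5]1` is the fluoro member and `C[N+:8]([CH-:4][C:1](C1CCC1)=[CH2:9])=[CH2:5]>>C[N:8]1[CH:4]=[C:1](C2CCC2)[CH2:9][CH2:5]1` the cyclobutyl member. The two reactions shown share their class: either one, taken from left to right as drawn, is a 1,5-electrocyclisation of a C-vinyl azomethine ylide.

What the two share is the reacting frame: the five atoms C5, N8, C4, C1 and C9, with a methyl group on N8. On the left-hand side of each reaction these five form an open chain. C5 is a methylene carbon double-bonded to N8, which carries a formal plus charge. C4 has one hydrogen and a formal minus charge, and it is singly bonded to N8 and to C1. C1 is double-bonded to the methylene carbon C9. On the right-hand side the same five atoms make a neutral five-membered ring. C5-C9 is the new bond, and it closes that ring. N8-C5 drops to a single bond, C1-C9 drops to a single bond, and C4-C1 rises to a double bond. The formal charges are gone. The one group that changes sits on C1: a fluorine atom in the fluoro member, a cyclobutyl ring joined through one of its carbons in the cyclobutyl member. On both sides C1 is itself an atom whose bonds change, and it is next to C9, one end of the new bond.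

A difference of 1.0 kcal/mol or less is too close to call; above that, the lower reaction energy is the more negative or less positive one; the same structures, optimised at B3LYP-D3(BJ)/def2-SVP, are used for both kinds of energy, and the harmonic frequencies come from that level; for both members the reaction energy is taken between the reactant and the product, each at its lowest located minimum, right-hand side less left-hand side; what is compared throughout is the reaction energy at B3LYP-D3(BJ)/def2-SVP in the gas phase; each free energy is that of ideal gases at 1 atm and 298.15 K. For the reaction energy in electronic energy the calculation returns -31.9 kcal/mol for the fluoro member and -39.6 kcal/mol for the cyclobutyl member: the cyclobutyl member is lower in reaction energy by 7.7 kcal/mol. Taken in free energy, the reaction energy is -28.6 kcal/mol in the fluoro member's case and -36.8 kcal/mol in the cyclobutyl member's: a difference of 8.2 kcal/mol, and the cyclobutyl member lies lower. Run the cyclobutyl member's reaction forwards and the fluoro member's backwards, on paper: the energy of that exchange is the cyclobutyl member's reaction energy less the fluoro member's. From electronic energy to free energy, +3.3 kcal/mol is the shift of the fluoro member's reaction energy and +2.8 kcal/mol that of the cyclobutyl member's; the difference between the two changes by 0.5 kcal/mol, from -7.7 kcal/mol to -8.2 kcal/mol. In this class, where 122 pairs of 78 reactions are counted, a pair's difference changes by a median of 0.3 kcal/mol, against 2.7 kcal/mol for a reaction energy alone, both as sizes; in eight pairs out of ten the change is 0.9 kcal/mol or less; of 107 pairs with a lower member in electronic energy, that member is still the lower in free energy in 100, the other one in none, and the call is too close in 7; this pair is part of that count. For a pair of the class that was not counted, take the difference as it stands in electronic energy and use that value in free energy: eight pairs out of ten stay within 0.9 kcal/mol; in 100 of the 107 ranked pairs the lower member stays the same; the 0.3 kcal/mol of a difference compares with 2.7 kcal/mol for a reaction energy on its own: at least double; the accuracy of the harmonic treatment is not what these counts test. Carried over unchanged, this pair's difference would be off by 0.5 kcal/mol, within the 0.9 kcal/mol allowed; in electronic energy as in free energy, the lower reaction energy belongs to the cyclobutyl member.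

How often such an estimate holds was counted on some computed cases of the class; for further cases it may hold less often.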